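Let us start at the board with what sits on the reacting atoms. We draw `[CH2:7]=[N+:6]([O-:3])c1ccccc1` and, beside it, `C[C:5]#[C:4]Br`. On the nitrone, C7 is a bare methylene end, N6 carries the formal plus charge and O3 carries the formal minus charge. On the alkyne, C4 carries the bromine and C5 carries the methyl group. The step we want is `c1ccc([N+:6](=[CH2:7])[O-:3])cc1.C[C:5]#[C:4]Br>>C[C:5]1=[C:4](Br)[O:3][N:6](c2ccccc2)[CH2:7]1`. Two bonds form, C7-C5 and O3-C4, and at the transition state the reacting atoms make a ring of five atoms: C7, N6, O3, C4 and C5. The same two bonds form in all five members.

What changes from member to member is the group on N6. N6 is bonded to both C7 and O3, so the varied group sits one atom away from both of those reacting ends. We can sort the groups by the atom that touches N6. The phenyl member `[CH2:7]=[N+:6]([O-:3])c1ccccc1` and the cyclopropyl member `[CH2:7]=[N+:6]([O-:3])C1CC1` put a ring carbon directly on N6. The allyl member `C=CC[N+](=C)[O-]`, the ethyl member `C=[N+]([O-])CC` and the (methoxycarbonyl)methyl member `C=[N+]([O-])CC(=O)OC` each put a methylene group there, and behind it stand a carbon-carbon double bond, a methyl group and an ester group.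

What would one predict from the drawings alone? The forecaster reasoned that the filled pi orbital of the nitrone would reach the empty pi orbital of the alkyne. It reasoned that a group pushing electrons into the dipole should ease the step. The ethyl member should then have the lowest barrier, with no conjugation to give up. The cyclopropyl member should come just behind it, with a slight conjugation that would settle the reactant. The allyl member should come next, as a slightly weaker donor. The forecaster expected that the ester carbonyl of the (methoxycarbonyl)methyl member would pull density out of the dipole and raise the barrier further. The forecaster reasoned that the phenyl member would have the highest barrier of all, with its full conjugation lost as the new bonds form.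

We fix our convention before any energy goes on the board: what follows is electronic energy at ωB97M-V/def2-TZVP on geometries from B3LYP-D3(BJ)/def2-SVP in the gas phase wherever nothing else is named, with each barrier counted from the separated molecules. On the ordering of the barriers, the blind forecast that the barriers would rise in the order the ethyl member, the cyclopropyl member, the allyl member, the (methoxycarbonyl)methyl member and the phenyl member does not hold: in rising order of the barrier in electronic energy above the separated molecules at ωB97M-V/def2-TZVP//B3LYP-D3(BJ)/def2-SVP in the gas phase: the (methoxycarbonyl)methyl member, 11.6 kcal/mol, and the phenyl member, 11.6 kcal/mol, about the same; the allyl member, 14.2 kcal/mol, and the ethyl member, 14.9 kcal/mol, and the cyclopropyl member, 15.1 kcal/mol, about the same. The calculation spans a range of 3.5 kcal/mol between the lowest and the highest value of the barrier in electronic energy above the separated molecules at ωB97M-V/def2-TZVP//B3LYP-D3(BJ)/def2-SVP in the gas phase in the series.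

Now the reaction energies. In rising order of the reaction energy in electronic energy between the separate, relaxed molecules of the two sides at ωB97M-V/def2-TZVP//B3LYP-D3(BJ)/def2-SVP in the gas phase: the (methoxycarbonyl)methyl member, -57.2 kcal/mol, and the phenyl member, -56.2 kcal/mol, about the same; the allyl member, -54.3 kcal/mol, and the cyclopropyl member, -53.8 kcal/mol, and the ethyl member, -53.4 kcal/mol, about the same. Does the reaction energy go along with the barrier here?

Among the five members, in every pair that differs in both, the lower barrier in electronic energy above the separated molecules at ωB97M-V/def2-TZVP//B3LYP-D3(BJ)/def2-SVP in the gas phase goes with the lower reaction energy between the separate, relaxed molecules of the two sides.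

Now we turn to the transition state itself. Charges are IAO charges and bond orders are Wiberg bond orders in the IAO basis, at B3LYP-D3(BJ)/def2-SVP. The transition state is early in all five members.

We take the phenyl member at the board: C7-C5 has made 29% of its change in bond order at the transition state of the phenyl member, and O3-C4 has made 25% of its change in bond order. At the transition state of the phenyl member, C7-C5 and O3-C4 are about equally far along. Moving to the cyclopropyl member, C7-C5 has made 33% of its change in bond order at the transition state of the cyclopropyl member, and O3-C4 has made 27% of its change in bond order. The ethyl member has its own pair: C7-C5 has made 31% of its change in bond order at the transition state of the ethyl member, and O3-C4 has made 27% of its change in bond order. At the transition state of the ethyl member, C7-C5 and O3-C4 are about equally far along.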